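Which groups sit at the reacting atoms? The drawing has to answer that: `CC(=O)OC[C:7](=O)[O:5]/[C:2](C)=[CH:1]\[C:6](C(F)(F)F)=[O:9]>>CC(=O)OC[C:7](=O)[O:9]/[C:6](C(F)(F)F)=[CH:1]\[C:2](C)=[O:5]`. On the left, C7 is the carbonyl carbon of an ester, bound to O5 and to a methylene that carries an acetoxy group. C2 carries O5 and a methyl group, C6 carries O9 and the trifluoromethyl group, and C1 bridges them. As drawn, O9-C7 forms and O5-C7 breaks. Along the bridge, C1-C2 drops to a single bond and C6-C1 rises to a double bond, while O9-C6 drops to a single bond and C2-O5 rises to a double bond. As drawn, from left to right, this step is a 1,5-shift of an acyl group between the two oxygens of an enol ester of a 1,3-dicarbonyl compound.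

How high should the climb be? The forecaster reasoned that C7 would have to reach a tetrahedral-like state with two partial carbon-oxygen bonds. It reasoned that O9 would be a weak nucleophile, further weakened by the trifluoromethyl group. It expected conjugation into the enone to help O5 leave. And which side should lie lower? The forecaster argued that the trifluoromethyl group would destabilise the carbonyl at C6 by inductive withdrawal. It expected the methyl ketone at C2 to be more comfortable. It concluded that the shift should run downhill.

Every number needs its terms, and here energies are given in electronic energy at ωB97M-V/def2-TZVP//B3LYP-D3(BJ)/def2-SVP in the gas phase, unless something else is named, and a barrier is counted from the reactant at its lowest located minimum. What, then, is the height of the saddle point? The calculation gives a barrier of 17.2 kcal/mol in electronic energy above the reactant at its lowest located minimum at ωB97M-V/def2-TZVP//B3LYP-D3(BJ)/def2-SVP in the gas phase. The blind forecast of 27.0 kcal/mol for the barrier in electronic energy above the reactant at its lowest located minimum at ωB97M-V/def2-TZVP//B3LYP-D3(BJ)/def2-SVP in the gas phase was 9.8 kcal/mol too high.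

Is that bare figure the one to quote? The vibrational zero point comes in next, with a barrier of 16.5 kcal/mol in electronic energy with zero-point energy above the reactant at its lowest located minimum at ωB97M-V/def2-TZVP//B3LYP-D3(BJ)/def2-SVP in the gas phase. The enthalpy of activation is the heat taken up at constant pressure in going from the reactant to the transition state. For this step the figure is a barrier of 16.1 kcal/mol in enthalpy above the reactant at its lowest located minimum at ωB97M-V/def2-TZVP//B3LYP-D3(BJ)/def2-SVP in the gas phase, and going from electronic energy to enthalpy at B3LYP-D3(BJ)/def2-SVP in the gas phase lowers the barrier, counted from the reactant at its lowest located minimum, by 1.1 kcal/mol. What about free energy? Here the count stands at a barrier of 17.6 kcal/mol in free energy (harmonic, 1 atm) above the reactant at its lowest located minimum at ωB97M-V/def2-TZVP//B3LYP-D3(BJ)/def2-SVP in the gas phase. Do the low modes need separate care? Their treatment yields a barrier of 17.2 kcal/mol in free energy (low modes after Grimme, 1 atm) above the reactant at its lowest located minimum at ωB97M-V/def2-TZVP//B3LYP-D3(BJ)/def2-SVP in the gas phase. Does the standard state touch any of this? At the other standard state the figures are a barrier of 17.6 kcal/mol in free energy (harmonic, 1 M) above the reactant at its lowest located minimum at ωB97M-V/def2-TZVP//B3LYP-D3(BJ)/def2-SVP in the gas phase and a barrier of 17.2 kcal/mol in free energy (low modes after Grimme, 1 M) above the reactant at its lowest located minimum at ωB97M-V/def2-TZVP//B3LYP-D3(BJ)/def2-SVP in the gas phase.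

From where is the climb counted? The path has an end minimum of its own, and from that zero the computed figure is a barrier of 15.8 kcal/mol in electronic energy above the minimum at the reactant end of the path at ωB97M-V/def2-TZVP//B3LYP-D3(BJ)/def2-SVP in the gas phase.

Where does the step lead? The path shows a reaction energy of -1.1 kcal/mol in electronic energy between the minima at the two ends of the path at ωB97M-V/def2-TZVP//B3LYP-D3(BJ)/def2-SVP in the gas phase. The geometry level has a reaction energy of -0.7 kcal/mol in electronic energy between the minima at the two ends of the path at B3LYP-D3(BJ)/def2-SVP in the gas phase. The two sides show a reaction energy of -2.0 kcal/mol in electronic energy between the separate, relaxed molecules of the two sides at ωB97M-V/def2-TZVP//B3LYP-D3(BJ)/def2-SVP in the gas phase. The blind forecast of -4.0 kcal/mol for the reaction energy in electronic energy between the separate, relaxed molecules of the two sides at ωB97M-V/def2-TZVP//B3LYP-D3(BJ)/def2-SVP in the gas phase was 2.0 kcal/mol too low, which counts as a hit.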